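How high is the barrier of `C([N:5](CC#C)[C@@H](C)C(N)=O)c1ccc(OCc2cccc(c2)F)cc1.[CH3:6][Cl:7]>>C#CC[N@+:5](Cc1ccc(OCc2cccc(F)c2)cc1)([C@@H](C)C(N)=O)[CH3:6].[Cl-:7]`, and what are the lengths of N5-C6 and C6-Cl7 at its transition state?

The forecaster reasoned that the lone pair on N5 would attack C6 and expel chloride, so that two neutral partners would give an ammonium cation and a chloride anion. The forecaster argued that only the molecule itself could ease that separation of charge. Three substituents on N5 should hinder its approach to the methyl carbon, and the branched carbon bearing the amide should add to that hindrance. The propargyl group and that same carbon should also weaken the lone pair by drawing electrons away. The forecaster expected some relief from a large molecule able to spread positive charge. The amide hydrogens might also reach round to the departing chloride and help it. The forecaster assumed that the partners would lose little entropy on reaching the transition state, so the free energy barrier should lie close to the electronic one.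

For the geometry, the forecaster judged that a step going uphill towards separated charges should have a late transition state. The carbon-chlorine bond should be strongly stretched. The forecaster expected N5-C6 to be fairly short, though kept above the value in a finished ammonium by the groups around N5 and by the help that chloride receives.

The drawn structures show that N5-C6 forms and C6-Cl7 breaks. As drawn, the step is a displacement of halide from an alkyl halide by a tertiary amine. Both geometries and energies are those of OrbMol v2, which is a neural network potential. Gas-phase free energy (298 K, 1 atm, low modes after Grimme) is meant, measured from the complex of both partners, if nothing else is said.

For the substrate and the chloromethane, the calculation arrives at a barrier of 41.8 kcal/mol. The blind forecast of 27.0 kcal/mol for the barrier proved 14.8 kcal/mol too low. One starting conformer lies behind the barrier.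

GFN2-xTB provided the Wiberg bond orders and the charges. On charge, the substrate has given up charge at the saddle point, and the chloromethane has taken up charge at the transition state.

The bond to chlorine comes next. In the reactant, C6-Cl7 appears with a C6-Cl7 distance of 1.79 Å at the path's reactant end. The transition state shows a C6-Cl7 bond order of 0.48 in the transition state and a C6-Cl7 distance of 2.33 Å at the saddle point. The forecast of 2.42 Å for C6-Cl7 was 0.09 Å too long.

For the bond to nitrogen, the optimised product has N5-C6 at 1.50 Å at the product end. The forming bond carries an N5-C6 bond order of 0.43 at the transition state and an N5-C6 distance of 1.94 Å in the transition state. The guess of 1.98 Å for N5-C6 was 0.04 Å too long. The potential was built to copy ωB97M-V in def2-TZVPD.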